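`O=[N+]([O-])c1ccc([C:3]#[N+:4][O-:7])cc1.C[C:8]#[C:5]C`

In the first molecule, C3 carries a phenyl ring with a nitro group para to it. C3 is triple-bonded to N4, which bears O7 with its negative formal charge. In the second molecule, C8 and C5 are the two ends of a triple bond, and each carries one methyl group. The reaction as drawn is `O=[N+]([O-])c1ccc([C:3]#[N+:4][O-:7])cc1.C[C:8]#[C:5]C>>C[c:8]1[c:3](-c2ccc([N+](=O)[O-])cc2)[n:4][o:7][c:5]1C`. Two bonds form, C3-C8 and O7-C5. The product holds a five-membered ring with one nitrogen and one oxygen in it.

As drawn, from left to right, this step is a 1,3-dipolar cycloaddition of a nitrile oxide to an alkyne.

The forecaster reasoned that the nitro group would lower the unoccupied orbital of the dipole through the aryl ring. Methyl groups on the alkyne should raise its occupied orbital and should favour the dominant orbital interaction. Aryl conjugation should stabilise the dipole a little and should add slightly to the barrier. The forecaster judged that these effects would partly offset one another. For the overall energy change, the forecaster reasoned that two new sigma bonds and an aromatic ring should repay the loss of the triple bond and the high-energy dipole.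

At the transition state the reacting atoms form a ring of five atoms. Any figure for it requires a convention: unless something else is named, barriers are counted from the separated molecules and given in electronic energy, in the gas phase, at ωB97M-V/def2-TZVP//B3LYP-D3(BJ)/def2-SVP. The calculation places this saddle point at a 17.0 kcal/mol barrier at ωB97M-V/def2-TZVP//B3LYP-D3(BJ)/def2-SVP in the gas phase, in electronic energy, above the separated molecules. The blind forecast of 14.0 kcal/mol for the barrier in electronic energy above the separated molecules at ωB97M-V/def2-TZVP//B3LYP-D3(BJ)/def2-SVP in the gas phase came out 3.0 kcal/mol too low.

The same saddle point can be quoted in other kinds of energy. With zero-point energy it stands at a 17.8 kcal/mol barrier at ωB97M-V/def2-TZVP//B3LYP-D3(BJ)/def2-SVP in the gas phase, in electronic energy with zero-point energy, above the separated molecules. Enthalpy comes next, with a 17.3 kcal/mol barrier at ωB97M-V/def2-TZVP//B3LYP-D3(BJ)/def2-SVP in the gas phase, in enthalpy, above the separated molecules. Free energy brings a 29.1 kcal/mol barrier at ωB97M-V/def2-TZVP//B3LYP-D3(BJ)/def2-SVP in the gas phase, in free energy (harmonic, 1 atm), above the separated molecules. The treatment of low modes after Grimme gives each vibration an entropy between that of a harmonic oscillator and that of a free rotor, the softer the vibration the closer to the rotor, and it leaves zero-point energy and enthalpy harmonic. That treatment yields a 29.5 kcal/mol barrier at ωB97M-V/def2-TZVP//B3LYP-D3(BJ)/def2-SVP in the gas phase, in free energy (low modes after Grimme, 1 atm), above the separated molecules. A change of standard state brings a 27.2 kcal/mol barrier at ωB97M-V/def2-TZVP//B3LYP-D3(BJ)/def2-SVP in the gas phase, in free energy (harmonic, 1 M), above the separated molecules. The same change with the low modes so treated brings a 27.6 kcal/mol barrier at ωB97M-V/def2-TZVP//B3LYP-D3(BJ)/def2-SVP in the gas phase, in free energy (low modes after Grimme, 1 M), above the separated molecules.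

The count can also start from the complex of the two partners, the minimum at the reactant end of the path. From there the calculation has a 22.4 kcal/mol barrier at ωB97M-V/def2-TZVP//B3LYP-D3(BJ)/def2-SVP in the gas phase, in electronic energy, above the complex of the two partners. In free energy the same start carries a 24.5 kcal/mol barrier at ωB97M-V/def2-TZVP//B3LYP-D3(BJ)/def2-SVP in the gas phase, in free energy (harmonic, 1 M), above the complex of the two partners. The distance between the two zeros comes with a caveat of its own. Counted from the complex of the two partners the barrier in electronic energy at B3LYP-D3(BJ)/def2-SVP in the gas phase is 7.1 kcal/mol higher than counted from the separated molecules. One caution: in a basis of this size each partner borrows the other's basis functions once the two are close, which lowers the complex and the transition state by a few kcal/mol against the separated molecules (basis-set superposition).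

What remains is where the step leads. The path ends with a -72.3 kcal/mol reaction energy at B3LYP-D3(BJ)/def2-SVP in the gas phase, in electronic energy, between the minima at the two ends of the path. The same two minima have a -78.7 kcal/mol reaction energy at ωB97M-V/def2-TZVP//B3LYP-D3(BJ)/def2-SVP in the gas phase, in electronic energy, between the minima at the two ends of the path. The step also has a -84.1 kcal/mol reaction energy at ωB97M-V/def2-TZVP//B3LYP-D3(BJ)/def2-SVP in the gas phase, in electronic energy, between the separate, relaxed molecules of the two sides. The blind forecast of -70.0 kcal/mol for the reaction energy in electronic energy between the separate, relaxed molecules of the two sides at ωB97M-V/def2-TZVP//B3LYP-D3(BJ)/def2-SVP in the gas phase came out 14.1 kcal/mol too high.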